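Student: How high is the barrier when these two molecules close to a ring, and what does the transition state look like?

Let me begin with what a forecaster had in hand before any number existed. It saw the two drawn molecules, the list of bonds that change, the method and the medium. It saw no energy, no distance and no bond order. The whole reaction reads `[CH2:7]=[N+:4]=[N-:2].COB(OC)[C:8]#[CH:6]>>COB(OC)[C:8]1=[CH:6][CH2:7][N:4]=[N:2]1`, and partner A is `[CH2:7]=[N+:4]=[N-:2]`, which bears N2, N4 and C7, and partner B is `[CH:6]#[C:8]B(OC)OC`, which bears C6 and C8. From the drawing alone, two new bonds are needed. C7-C6 forms between the methylene end of partner A and the terminal carbon of partner B. N2-C8 forms between the outer nitrogen and the carbon that carries the boron. The product `COB(OC)C1=CCN=N1` is a ring of five atoms as drawn.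

Now the reasoning. The forecaster reasoned that C7 would be the nucleophilic end of partner A. It reasoned that the empty orbital on boron would pull electron density toward itself, and that C6 should therefore be the most electrophilic carbon of the triple bond. The contact between C7 and C6 was expected to steer the approach, so that this bond should be shorter at the saddle point than the one from N2 to C8. For the barrier, the forecaster argued that the boron group would bring the occupied orbital of partner A and the empty orbital of partner B closer in energy. The climb should then be that of an activated cycloaddition, with something expected on top for counting from the complex. For the position, the forecaster thought that the reaction would release a great deal of energy, since pi bonds would be exchanged for two sigma bonds. It concluded that the saddle point should lie on the reactant side, with both new bonds expected to be still long.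

Then the calculation, starting with geometry. The reacting atoms form a ring of five atoms at the saddle point. The optimised structure has a C7-C6 distance of 2.13 Å at the transition state. On this carbon-carbon contact, the forecast of 2.18 Å for C7-C6 is 0.05 Å longer than the calculated value and counts as a hit. The other closing contact appears with an N2-C8 distance of 2.56 Å. The forecast of 2.50 Å for N2-C8 is 0.06 Å shorter than the calculated value and counts as a hit. For scale, the finished ring shows a C7-C6 distance of 1.48 Å at the product end of the path and an N2-C8 distance of 1.44 Å.

How far have the bonds come by another measure? A word on conventions is needed here: the charges are IAO charges and the bond orders are of Wiberg's kind, in the IAO basis, at B3LYP-D3(BJ)/def2-SVP. By that count, C7-C6 stands at 34% of its change in bond order at the transition state, and N2-C8 stands at 17% of its change in bond order. Averaged, the two forming bonds have made 26% of their change in bond order on average. Turning to where the saddle point sits on the path: the blind forecast that the transition state would be early holds: the transition state is early.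

The frontier orbitals can be looked at as well: the gap from the HOMO of partner A to the LUMO of partner B at B3LYP-D3(BJ)/def2-SVP, 5.7 eV, is smaller than the gap from the HOMO of partner B to the LUMO of partner A at B3LYP-D3(BJ)/def2-SVP, 6.3 eV.

That leaves your question about the height. Before any energy, the convention: energies are given in electronic energy at ωB97M-V/def2-TZVP//B3LYP-D3(BJ)/def2-SVP in the gas phase, unless something else is named, and a barrier is counted from the complex of the two partners. The end of the path is reached with a reaction energy in electronic energy between the minima at the two ends of the path at ωB97M-V/def2-TZVP//B3LYP-D3(BJ)/def2-SVP in the gas phase that comes to -48.3 kcal/mol. The climb itself is found as a barrier in electronic energy above the complex of the two partners at ωB97M-V/def2-TZVP//B3LYP-D3(BJ)/def2-SVP in the gas phase that comes to 16.0 kcal/mol. As to that height, the blind forecast of 15.0 kcal/mol for the barrier in electronic energy above the complex of the two partners at ωB97M-V/def2-TZVP//B3LYP-D3(BJ)/def2-SVP in the gas phase lies 1.0 kcal/mol under the calculated value and counts as a hit.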